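Before reaching for any number, I look at what is attached to the reacting atoms. The dipole is `FC(F)(F)[C:2]#[N+:7][S-:4]`, a three-atom chain. C2 carries a trifluoromethyl group, N7 stands in the middle with a formal plus charge, and S4 at the other end has a formal minus charge. Its partner is `FC(F)(F)[N:3]=[CH2:8]`, a carbon-nitrogen double bond with a trifluoromethyl group on N3 and two hydrogens on the methylene carbon C8. Each molecule therefore has a trifluoromethyl group directly on one reacting atom, C2 in the chain and N3 in the double bond. S4 and C8 carry no such group.

Two ends of a chain are meeting two ends of a double bond, and there are two ways to pair them. The pairing I draw out to begin with is the carbon to dipole sulfur path, `FC(F)(F)[C:2]#[N+:7][S-:4].FC(F)(F)[N:3]=[CH2:8]>>FC(F)(F)[C:2]1=[N:7][S:4][CH2:8][N:3]1C(F)(F)F`. Here C2-N3 forms and S4-C8 forms, while N3-C8 drops to a single bond. The triple bond of the chain ends up as a double bond. The product `FC(F)(F)C1=NSCN1C(F)(F)F` is a five-membered ring, and in it the two atoms bearing trifluoromethyl groups are bonded to each other.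

Now turn the double bond end for end. The carbon to dipole carbon path: this way round is one of two ways in which these two partners could add; calculation alone does not settle which way such partners take in an experiment. Its reaction is `FC(F)(F)[C:2]#[N+:7][S-:4].FC(F)(F)[N:3]=[CH2:8]>>FC(F)(F)[C:2]1=[N:7][S:4][N:3](C(F)(F)F)[CH2:8]1`. This time C2-C8 forms and S4-N3 forms, and C8-N3 drops to a single bond, while C2-N7 again goes from a triple to a double bond. The product `FC(F)(F)C1=NSN(C(F)(F)F)C1` is again a five-membered ring, with the sulfur bonded to the nitrogen that bears the trifluoromethyl group.

Both paths start from the same two molecules and make two new bonds each, which leaves several things open. How far have the new bonds come at each transition state? Do the two bonds of a path move evenly? How high is each barrier, and how do the two products compare?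

I begin with the bonds, and here bond orders are Wiberg bond orders in the IAO basis, at B3LYP-D3(BJ)/def2-SVP. Take the carbon to dipole sulfur path. C2-N3 has covered 25% of the way to its product bond order at the transition state of the carbon to dipole sulfur path, and S4-C8 has covered 25% of the way to its product bond order. Then the same look at the carbon to dipole carbon path. C2-C8 has covered 34% of the way to its product bond order at the transition state of the carbon to dipole carbon path, and S4-N3 has covered 23% of the way to its product bond order.

Next come the barriers, measured from the same pair of separated molecules. What follows is electronic energy at ωB97M-V/def2-TZVP on geometries from B3LYP-D3(BJ)/def2-SVP in the gas phase wherever nothing else is named, with each barrier counted from the separated molecules. In the calculation, going from the carbon to dipole sulfur path to the carbon to dipole carbon path raises the barrier in electronic energy above the separated molecules at ωB97M-V/def2-TZVP//B3LYP-D3(BJ)/def2-SVP in the gas phase by 5.6 kcal/mol, from 1.8 kcal/mol to 7.4 kcal/mol. The carbon to dipole sulfur path is favoured over the carbon to dipole carbon path, of the paths computed.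

And the two rings, once they are closed? The reaction energy in electronic energy between the separate, relaxed molecules of the two sides at ωB97M-V/def2-TZVP//B3LYP-D3(BJ)/def2-SVP in the gas phase on the carbon to dipole sulfur path, -52.8 kcal/mol, is lower than that on the carbon to dipole carbon path, -50.1 kcal/mol.

What separates the two transition states? One question is how much bond change each has made overall. Here the calculation finds that the mean share of their change in bond order that the two forming bonds have made at the transition state of the carbon to dipole sulfur path, 25%, and that at the transition state of the carbon to dipole carbon path, 29%, are about the same. A second question is where each one stands along its path, nearer the start or nearer the ring. On that, the transition state is early in both paths.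

The evenness of the two new bonds is the third question. Is one bond out in front on the sulfur path? Looking at the optimised structure, at the transition state of the carbon to dipole sulfur path, C2-N3 and S4-C8 are about equally far along. Set side by side, the synchronicity at the transition state of the carbon to dipole carbon path, 0.82, is smaller than that at the transition state of the carbon to dipole sulfur path, 0.99.

For the same two transition states, the geometry calculation supplies its own pair of barriers: the barrier in electronic energy above the separated molecules at B3LYP-D3(BJ)/def2-SVP in the gas phase on the carbon to dipole carbon path, 3.0 kcal/mol, is higher than that on the carbon to dipole sulfur path, -2.5 kcal/mol.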